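Which bonds does this step form, and how does it stand among the steps of its class? In `C[C:9](=[O:10])[C:5](C1CCC1)=[C:3]=[O:6].C[C:7]#[CH:4]>>C[c:9]1[o:10][cH:4][c:7](C)[c:3](=[O:6])[c:5]1C1CCC1`, a methyl group sits on C9 and a cyclobutyl group on C5 of the left-hand molecule, while a methyl group sits on C7 and a hydrogen on C4 of the alkyne. The step drawn here, read from left to right, is a [4+2] cycloaddition of an alpha-oxoketene with an alkyne to a 4H-pyran-4-one.

The left-hand molecule is a ketene: C5 is double-bonded to C3, and C3 is double-bonded to O6. C5 also carries the acetyl carbon C9, whose carbonyl oxygen is O10. The four atoms O10, C9, C5 and C3 make up the unit that takes up the alkyne, propyne, whose triple bond joins C4 and C7. On the right stands one molecule, `C[c:9]1[o:10][cH:4][c:7](C)[c:3](=[O:6])[c:5]1C1CCC1`, with a six-membered ring that contains one oxygen atom. Two bonds form: O10-C4 joins the carbonyl oxygen of the acetyl group to the alkyne carbon that bears hydrogen, and C3-C7 joins the ketene carbon to the alkyne carbon that bears methyl. No bond between two atoms is gone. O10-C9 drops to a single bond, C5-C3 drops to a single bond, C9-C5 rises to a double bond, and the triple bond C4-C7 becomes a double bond. In the product, C3 is the carbonyl carbon of the ring, with O6 outside the ring.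

Both levels are run on one set of geometries, from B3LYP-D3(BJ)/def2-SVP; the comparison is of electronic energies in the gas phase; by reaction energy is meant the difference between the separate, relaxed molecules of the two sides. At B3LYP/def2-SVP this step's reaction energy is -56.4 kcal/mol; at B3LYP-D3(BJ)/def2-SVP it is -62.9 kcal/mol; that is a shift of -6.5 kcal/mol. Over 277 counted steps of this class, the median shift is -6.0 kcal/mol, with eight of ten between -7.2 kcal/mol and -4.8 kcal/mol; among those counted, this step lies inside that span. On a further step of the class, the class's rule gives its reaction energy at B3LYP-D3(BJ)/def2-SVP as the one at B3LYP/def2-SVP less 6.0 kcal/mol, usually to within 1.2 kcal/mol, that span's farthest reach from its median; that margin is on the change of level alone. This step by the rule: -56.4 kcal/mol less 6.0 kcal/mol comes to -62.4 kcal/mol; the value computed at B3LYP-D3(BJ)/def2-SVP is -62.9 kcal/mol; the difference, 0.5 kcal/mol, is inside the margin.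

How often such an estimate holds was counted on some computed cases of the class; for further cases it may hold less often.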